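`N#CC[S@:7]([S:4][CH3:5])=[O:6]`

I start with the ring of five atoms in which the bonds change: H5, C5, S4, S7 and O6. The reaction as drawn is `N#CC[S@:7]([S:4][CH3:5])=[O:6]>>[CH2:5]=[S:4].N#CC[S:7][OH:6]`. I read the left side. A methyl carbon, C5, sits on S4. S4 is joined to S7. S7 carries O6 and a methylene arm that ends in the cyano group. O6 and H5 are apart in the drawing, and a new link between them closes the ring. I list the changes now. H5-O6 forms. H5-C5 breaks. S4-S7 breaks. C5-S4 rises to a double bond. S7-O6 drops to a single bond. As drawn, from left to right, this step is a syn elimination of a thiosulfinate over five centres, giving a thiocarbonyl compound and a sulfenic acid.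

Two things are open. How high is the saddle point? And which energy, counted from which zero, do I call the barrier? I fix the convention before I take any number: the level is ωB97M-V/def2-TZVP//B3LYP-D3(BJ)/def2-SVP in the gas phase and the energies are given in electronic energy, unless something else is named; a barrier is counted from the reactant at its lowest located minimum.

I begin with the bare electronic energy, where the calculation finds a barrier of 29.5 kcal/mol in electronic energy above the reactant at its lowest located minimum at ωB97M-V/def2-TZVP//B3LYP-D3(BJ)/def2-SVP in the gas phase. Now the vibrations enter. Zero-point energy is the vibrational energy that a molecule has even at absolute zero. With that term in place, I have a barrier of 26.0 kcal/mol in electronic energy with zero-point energy above the reactant at its lowest located minimum at ωB97M-V/def2-TZVP//B3LYP-D3(BJ)/def2-SVP in the gas phase. I note the same correction at the geometry level. Going from electronic energy to electronic energy with zero-point energy at B3LYP-D3(BJ)/def2-SVP in the gas phase lowers the barrier, counted from the reactant at its lowest located minimum, by 3.5 kcal/mol.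

Enthalpy is next, and I write down a barrier of 25.6 kcal/mol in enthalpy above the reactant at its lowest located minimum at ωB97M-V/def2-TZVP//B3LYP-D3(BJ)/def2-SVP in the gas phase. I take free energy after that, with harmonic modes, and reach a barrier of 26.0 kcal/mol in free energy (harmonic, 1 atm) above the reactant at its lowest located minimum at ωB97M-V/def2-TZVP//B3LYP-D3(BJ)/def2-SVP in the gas phase. What about the low modes? Their treatment after Grimme brings me to a barrier of 26.2 kcal/mol in free energy (low modes after Grimme, 1 atm) above the reactant at its lowest located minimum at ωB97M-V/def2-TZVP//B3LYP-D3(BJ)/def2-SVP in the gas phase. The standard state is the last switch. For the harmonic case I now have a barrier of 26.0 kcal/mol in free energy (harmonic, 1 M) above the reactant at its lowest located minimum at ωB97M-V/def2-TZVP//B3LYP-D3(BJ)/def2-SVP in the gas phase. For the Grimme case I have a barrier of 26.2 kcal/mol in free energy (low modes after Grimme, 1 M) above the reactant at its lowest located minimum at ωB97M-V/def2-TZVP//B3LYP-D3(BJ)/def2-SVP in the gas phase.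

Now the zero. Where does the count begin? So far I have counted from the reactant at its lowest located minimum. The path has a starting point of its own, the minimum at its reactant end. I go back to electronic energy and count from that point, which gives a barrier of 28.4 kcal/mol in electronic energy above the minimum at the reactant end of the path at ωB97M-V/def2-TZVP//B3LYP-D3(BJ)/def2-SVP in the gas phase.

One question remains: where does the step lead? It ends in `C=S` and `N#CCSO`. I note a reaction energy in electronic energy between the minima at the two ends of the path at ωB97M-V/def2-TZVP//B3LYP-D3(BJ)/def2-SVP in the gas phase that comes to 20.8 kcal/mol. I also note a reaction energy in electronic energy between the minima at the two ends of the path at B3LYP-D3(BJ)/def2-SVP in the gas phase that comes to 11.9 kcal/mol.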